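`FC(F)(F)/[CH:3]=[CH:6]/[CH:2]=[CH2:4].COC(=O)[CH:9]=[CH2:5]>>COC(=O)[C@H:9]1[C@@H:3](C(F)(F)F)[CH:6]=[CH:2][CH2:4][CH2:5]1`

`O=[N+]([O-])/[CH:3]=[CH:6]/[CH:2]=[CH2:4].COC(=O)[CH:9]=[CH2:5]>>COC(=O)[C@H:9]1[C@@H:3]([N+](=O)[O-])[CH:6]=[CH:2][CH2:4][CH2:5]1`

One class holds both reactions shown: taken from left to right as drawn, either one is a Diels-Alder reaction.

The trifluoromethyl member carries a trifluoromethyl group on C3 where the nitro member carries a nitro group, and this is the single change between the two reactions. The left-hand side of each reaction holds two separate molecules: an open-chain diene, running C4, C2, C6, C3, with the changed group at its C3 end, and methyl acrylate, whose double bond joins C5 and C9 and whose C9 bears the methoxycarbonyl group. The right-hand side of each holds one molecule, a six-membered carbon ring running C9, C3, C6, C2, C4, C5. Two new bonds appear on the right-hand side of both members: C4-C5 forms and C3-C9 forms, and these close the ring. The double bonds C4-C2, C6-C3 and C5-C9 are gone: each drops to a single bond. C2-C6 rises to a double bond, the one double bond of the ring. The changed group stands directly on a reacting atom on both sides. On the left-hand side, C3 is an end of the diene; on the right-hand side, C3 is a ring carbon bonded to C9. The group is attached to it through carbon in the trifluoromethyl member and through nitrogen in the nitro member.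

The structures of reactants and products were optimised once, at B3LYP-D3(BJ)/def2-SVP, and both levels use them; one definition serves both members: right-hand side less left-hand side, taken between the separate, relaxed molecules of the two sides; which member has the lower, that is the more negative, reaction energy is said only for differences above 1.0 kcal/mol; what is compared throughout is the electronic reaction energy in the gas phase.

For the reaction energy at B3LYP-D3(BJ)/def2-SVP the calculation returns -46.6 kcal/mol for the trifluoromethyl member and -47.1 kcal/mol for the nitro member; the two differ by 0.5 kcal/mol: too close to call.

Taken at B3LYP-D3(BJ)/def2-TZVP, the reaction energy is -36.2 kcal/mol in the trifluoromethyl member's case and -37.6 kcal/mol in the nitro member's; the nitro member's reaction energy is the lower of the two, by 1.4 kcal/mol.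

The difference, the nitro member's reaction energy less the trifluoromethyl member's, is itself a reaction energy: that of a formal exchange, the nitro member's reaction run forwards and the trifluoromethyl member's run backwards.

The shifts from B3LYP-D3(BJ)/def2-SVP to B3LYP-D3(BJ)/def2-TZVP are +10.4 kcal/mol (the trifluoromethyl member) and +9.5 kcal/mol (the nitro member); the difference between the two changes by 0.9 kcal/mol, from -0.5 kcal/mol to -1.4 kcal/mol.

In this class, where 3,580 pairs of 3,825 reactions are counted, the median sizes are 7.7 kcal/mol for the shift of a reaction energy and 0.4 kcal/mol for the change of a difference; in eight pairs out of ten the change stays at 0.9 kcal/mol or less; a lower member can be named at B3LYP-D3(BJ)/def2-SVP in 2,304 pairs: at B3LYP-D3(BJ)/def2-TZVP the same member is lower in 2,049, the other in 27, and the call is too close in 228; this pair is one of the pairs counted for the class.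

Given a further pair from this class, estimate the difference at B3LYP-D3(BJ)/def2-TZVP by the one at B3LYP-D3(BJ)/def2-SVP; eight times out of ten the two lie within 0.9 kcal/mol; in 2,049 of the 2,304 ranked pairs the lower member stays the same; single reaction energies are shifted at least twice as much, 7.7 kcal/mol against 0.4 kcal/mol in the median; agreement between the two settings is counted; the accuracy of either level is a separate matter.

Held against that rule, this pair's difference changes by 0.9 kcal/mol, within the rule's 0.9 kcal/mol; at B3LYP-D3(BJ)/def2-SVP no lower member can be named, while at B3LYP-D3(BJ)/def2-TZVP the nitro member lies lower.

How often such an estimate holds was counted on some computed cases of the class; for further cases it may hold less often.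

With the geometries unchanged, a better level, ωB97M-V/def2-TZVP, gives reaction energies of -46.3 kcal/mol for the trifluoromethyl member and -48.1 kcal/mol for the nitro member.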